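At the saddle point of `O=C/[CH:2]=[CH:7]\[CH2:8][O:3][C:9]#[N:4]>>O=C[C@H:2]([N:4]=[C:9]=[O:3])[CH:7]=[CH2:8]`, the reacting atoms form a ring of six atoms, N4, C9, O3, C8, C7 and C2, and every bond that changes in the drawing lies within that ring. As drawn, from left to right, this step is a [3,3]-sigmatropic rearrangement of an allylic cyanate or thiocyanate to an isocyanate or isothiocyanate. The two structures show what has to happen. In the reactant, O3 links C8 to C9, and C9 is joined to N4 by a triple bond; C2 bears the carbonyl group and is joined to C7 by a double bond. N4-C2 forms and O3-C8 breaks. C7-C2 drops to a single bond, C8-C7 rises to a double bond, C9-O3 rises to a double bond, and C9-N4 drops to a double bond. In the product, C2 carries the nitrogen of the new isocyanate group, the carbonyl group and a vinyl group. The saddle point is s-cis: the oxygen of the non-reacting carbonyl group on C2 lies on the same side of its bond to C2 as the double bond C7-C2.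

The saddle point and the minima on both sides were optimised at B3LYP-D3(BJ)/def2-SVP, and each further level enters as a single point on those structures. How high is the barrier at the level of the optimisation? What do the other levels give for the same step, and how large is the shift at each? For what follows, the level is B3LYP-D3(BJ)/def2-SVP in the gas phase and the energies are given in electronic energy, unless something else is named; a barrier is counted from the reactant at its lowest located minimum.

The calculation arrives at a barrier above the reactant at its lowest located minimum, in electronic energy at B3LYP-D3(BJ)/def2-SVP in the gas phase that comes to 16.4 kcal/mol. Across the whole step it finds a reaction energy of -28.7 kcal/mol between the reactant and the product, each at its lowest located minimum, in electronic energy at B3LYP-D3(BJ)/def2-SVP in the gas phase.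

The first single point is at B3LYP/def2-SVP. Here the saddle point stands at a barrier above the reactant at its lowest located minimum, in electronic energy at B3LYP/def2-SVP//B3LYP-D3(BJ)/def2-SVP in the gas phase that comes to 19.2 kcal/mol. The two ends of the step are separated by a reaction energy of -27.9 kcal/mol between the reactant and the product, each at its lowest located minimum, in electronic energy at B3LYP/def2-SVP//B3LYP-D3(BJ)/def2-SVP in the gas phase. In the calculation, going from B3LYP-D3(BJ)/def2-SVP to B3LYP/def2-SVP//B3LYP-D3(BJ)/def2-SVP, in electronic energy in the gas phase, raises the barrier, counted from the reactant at its lowest located minimum, by 2.8 kcal/mol.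

The second single point is at PBE0-D3(BJ)/def2-SVP. The same structures now yield a barrier above the reactant at its lowest located minimum, in electronic energy at PBE0-D3(BJ)/def2-SVP//B3LYP-D3(BJ)/def2-SVP in the gas phase that comes to 19.9 kcal/mol. For the two ends of the step there is a reaction energy of -30.8 kcal/mol between the reactant and the product, each at its lowest located minimum, in electronic energy at PBE0-D3(BJ)/def2-SVP//B3LYP-D3(BJ)/def2-SVP in the gas phase. On these structures, going from B3LYP-D3(BJ)/def2-SVP to PBE0-D3(BJ)/def2-SVP//B3LYP-D3(BJ)/def2-SVP, in electronic energy in the gas phase, raises the barrier, counted from the reactant at its lowest located minimum, by 3.5 kcal/mol.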